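I read the drawing before anything else: `CO[c:1]1[cH:3][cH:5]c(=O)o[cH:8]1.C[C:4]#[CH:2]>>CO[C:1]1=[CH:3][C@@H:5]2C(=O)O[C@H:8]1[CH:2]=[C:4]2C`.

C1 carries the methoxy group. C3 and C5 carry hydrogen. C5 stands next to the carbonyl carbon of the ester group. C8 carries hydrogen and sits between C1 and the ring oxygen. On the other partner, C4 carries the methyl group and C2 is the terminal carbon with its hydrogen.

The step drawn here, read from left to right, is a Diels-Alder reaction of a 2-pyrone with an alkyne.

Two bonds form, C5-C4 and C8-C2. So the ring atoms C5 and C8 take the two alkyne carbons.

Now I ask what the structures alone would suggest. The forecaster reasoned that the two oxygens would donate toward C8. The forecaster judged C8 the ring end most able to bond to an outside partner. It thought the methyl group would push electron density toward C2. The forecaster expected that open terminal carbon to match C8. C8-C2 should then change first, and C5-C4 should lag. The forecaster expected a single stage, with one transition state and no intermediate. It reasoned that the ring would have to give up its delocalization. It thought the alkyne a poor partner with only a methyl group. Both costs should weigh on the barrier. The forecaster expected a central transition state, with both new bonds partly formed.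

I turn to the calculation. The level is B3LYP-D3(BJ)/def2-SVP in the gas phase and the energies are given in electronic energy, unless something else is named; a barrier is counted from the complex of the two partners. Bond orders are Wiberg bond orders in the IAO basis.

The atoms to watch are C5, C4, C8 and C2. At 4% of the stretch of the path in which the bonds change the electronic energy at B3LYP-D3(BJ)/def2-SVP in the gas phase is 12.0 kcal/mol above the complex of the two partners, with C5-C4 at 2.77 Å (bond order 0.04), C8-C2 at 2.48 Å (0.08).

Where does the transition state lie? The transition state lies at 34% of the stretch of the path in which the bonds change. The blind forecast that the transition state would be central does not hold: the two forming bonds have made 32% of their change in bond order at the transition state, on average: by that measure (under 40% early, over 60% late) it is early; where it lies on the way, in per cent of the stretch, is another measure.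

I commit to the height of that saddle point. The calculation gives a 24.0 kcal/mol barrier in electronic energy above the complex of the two partners at ωB97M-V/def2-TZVP//B3LYP-D3(BJ)/def2-SVP in the gas phase. Beside it stands a 21.7 kcal/mol barrier in electronic energy above the complex of the two partners at B3LYP-D3(BJ)/def2-SVP in the gas phase. The blind forecast of 27.0 kcal/mol for the barrier in electronic energy above the complex of the two partners at B3LYP-D3(BJ)/def2-SVP in the gas phase lies 5.3 kcal/mol over the calculated value.

I move on to the two forming bonds. Which changes first, C8-C2 or C5-C4? The blind forecast that C8-C2 would change before C5-C4 along the path holds: along the path C8-C2 changes before C5-C4. C8-C2 is half changed at 40% of the stretch of the path in which the bonds change. C5-C4 is half changed at 56% of that stretch.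

How many stages does the path have? The blind forecast that the path would run in one stage holds: the path has a single stage.

I check C5-C4 and C8-C2 once more. At 74% of the stretch of the path in which the bonds change the electronic energy at B3LYP-D3(BJ)/def2-SVP in the gas phase is 3.3 kcal/mol below the complex of the two partners, with C5-C4 at 2.05 Å (bond order 0.67), C8-C2 at 1.62 Å (0.91). At 74% of that stretch the path is not yet at its end: the energy there lies 35.0 kcal/mol above the minimum at the product end of the path. The step comes out with a -38.3 kcal/mol reaction energy in electronic energy between the minima at the two ends of the path at B3LYP-D3(BJ)/def2-SVP in the gas phase.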